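Look at the two sides of this step as drawn: `C[O:7][C:8][CH2:3]C(F)(F)F>>C[O:7]/[CH:8]=[CH:3]/C(F)(F)F`. What sits at the reacting atoms? On C8 you find a methoxy group, bound through O7, and on C3 a trifluoromethyl group. As drawn, from left to right, this step is a 1,2-shift of hydrogen in a singlet carbene.

What is each molecule? On the left stands the carbene, a chain of three carbons with C8 at its end: C8 is the carbene carbon, and C3 is a methylene carbon beside it. On the right stands an enol ether, an isomer of the carbene. Which atom changes its place? It is H3, one of the two hydrogens on C3. Which bonds are new on the product side? H3-C8 forms, and C3-C8 rises to a double bond. And which bond is gone? H3-C3 breaks. C8 carries no hydrogen on the left; on the right, H3 is its one hydrogen.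

Each reaction energy is the difference between the reactant and the product, each at its lowest located minimum: what the product side has, less what the reactant side has; throughout this class one molecule becomes another; everything here is at B3LYP-D3(BJ)/def2-SVP in the gas phase, the geometries and harmonic frequencies too. For this step the calculation gives a reaction energy of -52.4 kcal/mol in electronic energy and of -50.6 kcal/mol with zero-point energy: its correction is +1.8 kcal/mol. Zero-point energy is what vibrations hold even at absolute zero; no molecule is gained or lost here, so the correction reflects stiffer or softer vibrations, not more or fewer of them. For the 14,077 computed steps of whatever class in which one molecule becomes another, the largest with 26 non-hydrogen atoms, the median of the corrections is 0.0 kcal/mol and four in five fall between -0.9 kcal/mol and +1.8 kcal/mol; without a class to go by, the estimate is the electronic reaction energy itself, give or take 1.8 kcal/mol. The 117 steps counted for this class have their median correction at +1.6 kcal/mol, and four in five of the corrections lie between +0.8 kcal/mol and +2.0 kcal/mol; this step's own correction lies inside that range. With the class known, add 1.6 kcal/mol to a further step's electronic reaction energy to get the one with zero-point energy, with a margin of 0.8 kcal/mol, that range's farthest reach from its median; it is the correction's spread that the margin measures: how accurate the reaction energy is at this level is another matter. On this step the coarser rule adds nothing: -52.4 kcal/mol against -50.6 kcal/mol computed, 1.8 kcal/mol apart, inside the coarser rule's margin of 1.8 kcal/mol. The class's rule yields -52.4 kcal/mol plus 1.6 kcal/mol, that is -50.8 kcal/mol, and leaves 0.2 kcal/mol to the computed -50.6 kcal/mol: inside the class's margin of 0.8 kcal/mol; on this step the class's rule is the closer of the two.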